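The methyl member: `C1CC([C:1]([CH:2]=[C:9]=[O:6])=[O:5])C1.C[C:10]#[CH:3]>>C[c:10]1[o:5][c:1](C2CCC2)[cH:2][c:9](=[O:6])[cH:3]1`. The methoxy member: `C1CC([C:1]([CH:2]=[C:9]=[O:6])=[O:5])C1.CO[C:10]#[CH:3]>>CO[c:10]1[o:5][c:1](C2CCC2)[cH:2][c:9](=[O:6])[cH:3]1`. The two reactions shown share their class: either one, taken from left to right as drawn, is a [4+2] cycloaddition of an alpha-oxoketene with an alkyne to a 4H-pyran-4-one.

Both members start from the same left-hand molecule, `[O:6]=[C:9]=[CH:2][C:1](=[O:5])C1CCC1`. Its chain runs from the ketone oxygen O5 through C1 and C2 to the ketene carbon C9, which ends in O6, and C1 also carries a cyclobutane ring. Beside it on the left stands a terminal alkyne, with C3 as the end carbon bearing hydrogen and C10 as the substituted carbon: `[CH:3]#[C:10]C` in the methyl member, `[CH:3]#[C:10]OC` in the methoxy member. The right-hand side of each reaction holds one molecule, `C[c:10]1[cH:3][c:9](=[O:6])[cH:2][c:1](C2CCC2)[o:5]1` in the methyl member and `CO[c:10]1[cH:3][c:9](=[O:6])[cH:2][c:1](C2CCC2)[o:5]1` in the methoxy member, built on a six-membered ring of O5, C1, C2, C9, C3 and C10. Two bonds are new on that side: O5-C10 and C9-C3. No bond is gone outright, but O5-C1 drops to a single bond, C2-C9 drops to a single bond, C1-C2 rises to a double bond, and the triple bond C10-C3 becomes a double bond. The one group that is changed stands on C10: a methyl group in the methyl member, and a methoxy group, bound through its oxygen, in the methoxy member. On the left-hand side C10 is an alkyne carbon; on the right-hand side it is the ring carbon bonded to O5 and C3. On both sides the group sits directly on an atom whose bonds change.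

The four reaction energies are electronic energies, computed at B3LYP-D3(BJ)/def2-SVP; right-hand side less left-hand side, taken between the separate, relaxed molecules of the two sides: that is either member's reaction energy; the four numbers rest on the structures optimised in the gas phase; which member has the lower, that is the more negative, reaction energy is said only for differences above 1.0 kcal/mol. For the reaction energy in the gas phase the calculation returns -64.1 kcal/mol for the methyl member and -76.2 kcal/mol for the methoxy member; the difference comes to 12.1 kcal/mol, and the lower value belongs to the methoxy member. The methyl member's reaction energy in a conductor-like polarizable continuum model of acetonitrile amounts to -63.6 kcal/mol, the methoxy member's to -76.0 kcal/mol; the methoxy member's reaction energy is the lower of the two, by 12.4 kcal/mol. The difference, the methoxy member's reaction energy less the methyl member's, is itself a reaction energy: that of a formal exchange, the methoxy member's reaction run forwards and the methyl member's run backwards. On going from the gas phase to the conductor-like model of acetonitrile the reaction energy of the methyl member shifts by +0.5 kcal/mol, the one of the methoxy member by +0.2 kcal/mol; the difference reads -12.1 kcal/mol in the gas phase and -12.4 kcal/mol in the conductor-like model of acetonitrile and so changes by 0.3 kcal/mol. From 229 reactions of this class 333 pairs were formed and counted: the median sizes are 0.9 kcal/mol for the shift of a reaction energy and 0.4 kcal/mol for the change of a difference; in eight pairs out of ten the change stays at 1.1 kcal/mol or less; a lower member can be named in the gas phase in 217 pairs: in the conductor-like model of acetonitrile the same member is lower in 196, the other in 1, and the call is too close in 20; this pair was itself counted. If a further pair from the class is to be judged, carry the difference in the gas phase over unchanged; eight times out of ten the difference in the conductor-like model of acetonitrile lies within 1.1 kcal/mol of that; of the 217 ranked pairs the ranking survives in 196; one reaction energy alone shifts by 0.9 kcal/mol in the median, at least double the 0.4 kcal/mol of a difference; what is measured is the change of medium, not the error of the continuum model. Held against that rule, this pair's difference changes by 0.3 kcal/mol, within the rule's 1.1 kcal/mol; and the methoxy member keeps the lower reaction energy from the gas phase to the conductor-like model of acetonitrile.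

How often such an estimate holds was counted on some computed cases of the class; for further cases it may hold less often.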